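`C/[CH:9]=[CH:8]\Br.N#Cc1cccc([C:2](=[O:7])[O:4][OH:3])c1>>C[C@@H:9]1[C@H:8](Br)[O:3]1.N#Cc1cccc([C:2]([OH:7])=[O:4])c1`

`C/[CH:9]=[CH:8]\OC(F)(F)F.N#Cc1cccc([C:2](=[O:7])[O:4][OH:3])c1>>C[C@@H:9]1[C@H:8](OC(F)(F)F)[O:3]1.N#Cc1cccc([C:2]([OH:7])=[O:4])c1`

One class holds both reactions shown: taken from left to right as drawn, either one is an epoxidation of an alkene by a peracid (the Prilezhaev reaction).

The bromo member and the trifluoromethoxy member differ in one group: C8 carries a bromine atom in the bromo member and a trifluoromethoxy group, attached through its oxygen atom, in the trifluoromethoxy member. In both members the left-hand side holds two molecules. One is an alkene, whose double bond C9-C8 joins the carbon bearing the methyl group to C8. The other is a peracid, a benzene ring with a cyano group and a side chain in which C2 carries O7 by a double bond and O4 by a single bond, with O4 joined to O3 and O3 joined to H3. The right-hand side also holds two molecules: an epoxide, whose three-membered ring consists of C9, C8 and O3, and a carboxylic acid. Three bonds are new on the right-hand side: C9-O3, C8-O3 and H3-O7. Two are gone: O3-H3 and O3-O4. C9-C8 drops to a single bond, C2-O7 drops to a single bond, and O4-C2 rises to a double bond. The varied group sits directly on C8, an atom whose bonds change, on each side: on an alkene carbon on the left-hand side, and on a ring carbon bonded to O3 on the right-hand side.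

Gas phase and electronic energy are common to the four reaction energies; one definition serves both members: right-hand side less left-hand side, taken between the separate, relaxed molecules of the two sides; reactants and products keep the structures optimised at B3LYP-D3(BJ)/def2-SVP, at whichever level their energy is computed; lower means more negative or less positive, and a lower member is named only where the two differ by more than 1.0 kcal/mol.

The bromo member has a reaction energy of -50.3 kcal/mol at B3LYP/def2-SVP, the trifluoromethoxy member one of -52.7 kcal/mol; the trifluoromethoxy member's reaction energy is the lower of the two, by 2.4 kcal/mol.

At B3LYP-D3(BJ)/def2-SVP the reaction energy of the bromo member is -50.2 kcal/mol and that of the trifluoromethoxy member -52.6 kcal/mol; the trifluoromethoxy member's reaction energy is the lower of the two, by 2.4 kcal/mol.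

The trifluoromethoxy member's reaction energy less the bromo member's equals the energy of an exchange on paper, in which the trifluoromethoxy member's reaction runs forwards and the bromo member's backwards.

The bromo member's reaction energy shifts by +0.1 kcal/mol between B3LYP/def2-SVP and B3LYP-D3(BJ)/def2-SVP; the trifluoromethoxy member's shifts by +0.1 kcal/mol; the difference is -2.4 kcal/mol both times: unchanged to the tenth.

In this class, where 570 pairs of 412 reactions are counted, a reaction energy shifts by 0.1 kcal/mol in the median, a difference by 0.1 kcal/mol (sizes only); eight in ten differences change by 0.2 kcal/mol at most; a lower member can be named at B3LYP/def2-SVP in 315 pairs: at B3LYP-D3(BJ)/def2-SVP the same member is lower in 309, the other in none, and the call is too close in 6; that count includes this pair.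

For a pair of the class that was not counted, take the difference at B3LYP-D3(BJ)/def2-SVP to be its value at B3LYP/def2-SVP: within 0.2 kcal/mol of that value eight times out of ten; the lower member stays the lower in 309 of 315 pairs that can be ranked; single reaction energies are shifted no more than differences in this class: 0.1 kcal/mol against 0.1 kcal/mol in the median; the counts compare one setting with the other and give no verdict on either level.

The rule holds exactly here: the difference is the same to the tenth at both settings; and the trifluoromethoxy member keeps the lower reaction energy from B3LYP/def2-SVP to B3LYP-D3(BJ)/def2-SVP.

How often such an estimate holds was counted on some computed cases of the class; for further cases it may hold less often.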